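`O=[N+]([O-])/[CH:8]=[CH:4]/[CH:2]=[CH2:3].C[C:1](C(=O)C(F)(F)F)=[CH2:7]`

Let us start with the ring of six reacting atoms at the saddle point, C3, C2, C4, C8, C7 and C1, and write the whole reaction beside it: `O=[N+]([O-])/[CH:8]=[CH:4]/[CH:2]=[CH2:3].C[C:1](C(=O)C(F)(F)F)=[CH2:7]>>C[C@@:1]1(C(=O)C(F)(F)F)[CH2:3][CH:2]=[CH:4][C@@H:8]([N+](=O)[O-])[CH2:7]1`

As drawn, from left to right, this step is a Diels-Alder reaction.

We read the structures on the board. On the left, C3 is the methylene end of the chain, double-bonded to C2; C2 is singly bonded to C4, and C4 is double-bonded to C8, which carries the nitro group. In the partner, C1 bears a methyl group and the trifluoroacetyl group and is double-bonded to C7, a methylene end. Two bonds form, C3-C1 and C8-C7. C3-C2, C4-C8 and C1-C7 each drop to a single bond, and C2-C4 rises to a double bond. The product as drawn is a six-membered carbocycle that keeps the nitro group on C8 and both substituents on C1.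

The saddle point is exo, with the trifluoroacetyl group as the reference group, and s-cis at the carbonyl group on C1. It and the minima on both sides are optimised at B3LYP-D3(BJ)/def2-SVP, and every other level here is a single point on those geometries. So we have two questions. How high is this barrier at each level? And how far does each value stand from the one at the geometry's own level?

We need a convention for the energies: unless something else is named, barriers are counted from the separated molecules and given in electronic energy, in the gas phase, at B3LYP-D3(BJ)/def2-SVP.

The calculation gives a barrier that comes to 10.3 kcal/mol above the separated molecules, in electronic energy at B3LYP-D3(BJ)/def2-SVP in the gas phase. Now we take the single points one at a time. The first one on the board carries a barrier that comes to 21.7 kcal/mol above the separated molecules, in electronic energy at B3LYP/6-31G(d)//B3LYP-D3(BJ)/def2-SVP in the gas phase. Beneath it we write a barrier that comes to 8.6 kcal/mol above the separated molecules, in electronic energy at PBE0-D3(BJ)/def2-SVP//B3LYP-D3(BJ)/def2-SVP in the gas phase. The last single point changes only the basis set of the one before it. There we have a barrier that comes to 12.8 kcal/mol above the separated molecules, in electronic energy at PBE0-D3(BJ)/def2-TZVP//B3LYP-D3(BJ)/def2-SVP in the gas phase.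

What about the far end of the step, the product against the separated reactants? We begin with a -42.6 kcal/mol reaction energy between the separate, relaxed molecules of the two sides, in electronic energy at B3LYP-D3(BJ)/def2-SVP in the gas phase. In the same order of single points come a -30.7 kcal/mol reaction energy between the separate, relaxed molecules of the two sides, in electronic energy at B3LYP/6-31G(d)//B3LYP-D3(BJ)/def2-SVP in the gas phase and a -52.6 kcal/mol reaction energy between the separate, relaxed molecules of the two sides, in electronic energy at PBE0-D3(BJ)/def2-SVP//B3LYP-D3(BJ)/def2-SVP in the gas phase. The column closes with a -44.5 kcal/mol reaction energy between the separate, relaxed molecules of the two sides, in electronic energy at PBE0-D3(BJ)/def2-TZVP//B3LYP-D3(BJ)/def2-SVP in the gas phase.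

Back to the barrier, and to the second question, taking each single point against the geometry's own level in the order we used. From B3LYP-D3(BJ)/def2-SVP to B3LYP/6-31G(d)//B3LYP-D3(BJ)/def2-SVP the barrier, counted from the separated molecules, rises by 11.4 kcal/mol; both barriers are in electronic energy in the gas phase. We move to the next line on the board. From B3LYP-D3(BJ)/def2-SVP to PBE0-D3(BJ)/def2-SVP//B3LYP-D3(BJ)/def2-SVP the barrier, counted from the separated molecules, falls by 1.7 kcal/mol; both barriers are in electronic energy in the gas phase. One line remains. From B3LYP-D3(BJ)/def2-SVP to PBE0-D3(BJ)/def2-TZVP//B3LYP-D3(BJ)/def2-SVP the barrier, counted from the separated molecules, rises by 2.5 kcal/mol; both barriers are in electronic energy in the gas phase.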